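Take nothing on trust, and begin with what the drawing itself shows. One partner is `c1csc([C:9]#[N+:3][O-:2])c1`. Its C9 carries a thiophene ring, attached through the ring carbon next to the sulfur. C9 is joined to N3 by a triple bond, N3 has a formal positive charge, and the O2 on it has a formal negative charge. The other partner is `CS(=O)(=O)/[CH:8]=[CH:5]/C`. Its double bond joins C8 and C5. C8 carries a methylsulfonyl group and one hydrogen; C5 carries a methyl group and one hydrogen. The drawing places these two groups trans across the double bond.

Here is the reaction as drawn: `c1csc([C:9]#[N+:3][O-:2])c1.CS(=O)(=O)/[CH:8]=[CH:5]/C>>CS(=O)(=O)[C@H:8]1[O:2][N:3]=[C:9](c2cccs2)[C@@H:5]1C`. As drawn, from left to right, this step is a 1,3-dipolar cycloaddition of a nitrile oxide to an alkene.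

Compare the two sides atom by atom. Two bonds form, C9-C5 and O2-C8. C5-C8 drops to a single bond. C9-N3 is drawn double on the right-hand side. The right-hand side holds a five-membered ring with oxygen and nitrogen as neighbours. Its methylsulfonyl group stays on C8, its methyl group on C5, and the thiophene ring on C9.

Two conventions are needed from here on. Unless something else is named, an energy here is an electronic energy at B3LYP-D3(BJ)/def2-SVP in the gas phase and a barrier is counted from the complex of the two partners. Also, bond orders are Wiberg bond orders in the IAO basis.

What do C9-C5 and O2-C8 measure on the way up? In the calculation, once 24% of the stretch of the path in which the bonds change lies behind, the electronic energy at B3LYP-D3(BJ)/def2-SVP in the gas phase has come to 17.1 kcal/mol above the complex of the two partners; C9-C5 measures 2.26 Å (bond order 0.20), O2-C8 measures 2.36 Å (0.15).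

How high is the top of the path? Computed, the path shows a barrier that comes to 18.3 kcal/mol above the complex of the two partners, in electronic energy at B3LYP-D3(BJ)/def2-SVP in the gas phase. Beside it stands a barrier that comes to 20.2 kcal/mol above the complex of the two partners, in electronic energy at ωB97M-V/def2-TZVP//B3LYP-D3(BJ)/def2-SVP in the gas phase.

Where on the stretch does that top lie? The transition state is reached at 36% of the stretch of the path in which the bonds change.

And how far have the two forming bonds come at that point? The two forming bonds have made 30% of their change in bond order at the transition state, on average: by that measure (under 40% early, over 60% late) it is early; where it lies on the way, in per cent of the stretch, is another measure. The path runs in one stage.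

On the descent, what do C9-C5 and O2-C8 measure? Once 96% of the stretch of the path in which the bonds change lies behind, the electronic energy at B3LYP-D3(BJ)/def2-SVP in the gas phase has come to 18.2 kcal/mol below the complex of the two partners; C9-C5 measures 1.55 Å (bond order 0.94), O2-C8 measures 1.61 Å (0.86). From the point at 96% of that stretch the energy has 15.2 kcal/mol yet to fall to the minimum at the product end of the path. The calculation gives a reaction energy that comes to -33.4 kcal/mol between the minima at the two ends of the path, in electronic energy at B3LYP-D3(BJ)/def2-SVP in the gas phase. With the geometries unchanged, a better level, ωB97M-V/def2-TZVP, gives this step a reaction energy of -42.4 kcal/mol.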